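The question is which bonds change in the step `Cl/[CH:8]=[CH:4]\[CH:1]=[CH2:2].O=C(C(F)(F)F)[CH:9]=[CH2:7]>>O=C(C(F)(F)F)[C@H:9]1[CH2:2][CH:1]=[CH:4][C@H:8](Cl)[CH2:7]1`, and how large its barrier comes out in two kinds of calculation. The step drawn here, read from left to right, is a Diels-Alder reaction.

A chlorine atom sits on C8, at one end of the four-carbon chain C8, C4, C1, C2 of the diene `[CH2:2]=[CH:1]/[CH:4]=[CH:8]\Cl`, and C2 at the other end is a methylene bearing no substituent. This diene has two drawn double bonds, one between C8 and C4 and one between C1 and C2, linked by the single bond C1-C4. The chlorine and C1 are drawn on the same side of the double bond between C8 and C4. In the dienophile `[CH2:7]=[CH:9]C(=O)C(F)(F)F`, the double bond links C9 and C7. C9 carries one hydrogen and a carbonyl group, whose carbon also bears a trifluoromethyl group, and C7 is a methylene end with no substituent.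

Two bonds form between the molecules. C2-C9 forms between the methylene end of the diene and the carbon bearing the carbonyl group, and C8-C7 forms between the carbon bearing the chlorine and the methylene end of the dienophile. Within the diene, C2-C1 drops to a single bond, C4-C8 drops to a single bond, and C1-C4 rises to a double bond. In the dienophile, C9-C7 drops to a single bond. The transition state is endo, with the carbonyl group s-cis to the C9-C7 double bond, and its reacting atoms form a ring of six atoms.

New in the product `O=C([C@H:9]1[CH2:2][CH:1]=[CH:4][C@H:8](Cl)[CH2:7]1)C(F)(F)F` is a six-membered carbon ring with one double bond, between C1 and C4. C8 now bears the chlorine as a ring carbon, and C9 bears the carbonyl group as a ring carbon.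

Counted from the separated molecules: electronic energies, gas phase, geometries from B3LYP-D3(BJ)/def2-SVP throughout. From B3LYP-D3(BJ)/def2-SVP to B3LYP-D3(BJ)/def2-TZVP this step's barrier goes from 10.5 kcal/mol to 15.2 kcal/mol: by +4.7 kcal/mol. The class's own record, 3,831 steps computed alike: a median move of +4.1 kcal/mol, eight of ten from +3.3 kcal/mol to +5.1 kcal/mol: this step lies inside that span. A next step of this class computed alike: its barrier at B3LYP-D3(BJ)/def2-SVP plus the class's median, give or take 1.0 kcal/mol, is what to expect at B3LYP-D3(BJ)/def2-TZVP: it held in eight of ten or more of these steps. This step's own sum, 14.6 kcal/mol, misses its barrier at B3LYP-D3(BJ)/def2-TZVP by 0.6 kcal/mol: within the allowance.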